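`COC(=O)[N-:2]/[N+:4](C)=[N:3]/C.COC(=O)[CH:9]=[CH2:6]>>COC(=O)[N:2]1[N:4](C)[N:3](C)[C@H:9](C(=O)OC)[CH2:6]1`

`COC(=O)[N-:2]/[N+:4](C)=[N:3]/C.CC(=O)O[CH:9]=[CH2:6]>>COC(=O)[N:2]1[N:4](C)[N:3](C)[C@@H:9](OC(C)=O)[CH2:6]1`

One class holds both reactions shown: taken from left to right as drawn, either one is a 1,3-dipolar cycloaddition of an azimine to an alkene.

One group is changed between the two drawings: the methoxycarbonyl member has a methoxycarbonyl group on C9 of the alkene, and the acetoxy member has an acetoxy group on that atom. The methoxycarbonyl group is bonded to C9 through its carbonyl carbon, the acetoxy group through an oxygen atom.

The left-hand side of each reaction holds two separate molecules. One is the azimine, a chain of three nitrogen atoms. N2 bears a methoxycarbonyl group of its own and a formal negative charge, N4 bears a methyl group and a formal positive charge, and N3 bears a methyl group and is double-bonded to N4. The other molecule is the alkene, with C9 at one end of the double bond and the methylene carbon C6 at the other.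

The right-hand side of each reaction is one molecule, a ring of five atoms, N2, N4, N3, C9 and C6, with no formal charges. It has two bonds that the left-hand side lacks: N3-C9 and N2-C6. C9-C6 drops to a single bond, and N3-N4 drops to a single bond.

The changed group stands directly on C9, an atom whose bonds change. On the left-hand side that atom is an alkene carbon; on the right-hand side it is a ring carbon bonded to N3.

The four reaction energies are electronic energies, computed at B3LYP-D3(BJ)/def2-SVP; the structures of reactants and products were optimised once, in the gas phase, and both media use them; both reaction energies are defined alike: the difference between the separate, relaxed molecules of the two sides, with the left-hand side subtracted; reaction energies are ranked with their signs, the more negative being the lower, and not ranked at 1.0 kcal/mol or less apart.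

The reaction energies in the gas phase are -40.7 kcal/mol (the methoxycarbonyl member) and -46.9 kcal/mol (the acetoxy member): the acetoxy member is lower in reaction energy by 6.2 kcal/mol.

In a conductor-like polarizable continuum model of toluene the reaction energy of the methoxycarbonyl member is -37.5 kcal/mol and that of the acetoxy member -43.9 kcal/mol: a difference of 6.4 kcal/mol, and the acetoxy member lies lower.

The acetoxy member's reaction energy less the methoxycarbonyl member's equals the energy of an exchange on paper, in which the acetoxy member's reaction runs forwards and the methoxycarbonyl member's backwards.

As the medium changes, the methoxycarbonyl member's reaction energy shifts by +3.2 kcal/mol, the acetoxy member's by +3.0 kcal/mol; the difference reads -6.2 kcal/mol in the gas phase and -6.4 kcal/mol in the conductor-like model of toluene and so changes by 0.2 kcal/mol.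

In this class, where 289 pairs of 214 reactions are counted, the median shift of a reaction energy is 3.3 kcal/mol in size, the median change of a difference 0.5 kcal/mol; eight in ten differences change by 0.9 kcal/mol or less; 224 pairs can be ranked in the gas phase, and in the conductor-like model of toluene the ranking is unchanged in 207, reversed in none and lost, as too close, in 17; this pair is part of that count.

For one more pair from the class, take the difference as it stands in the gas phase and use that value in the conductor-like model of toluene: eight pairs out of ten stay within 0.9 kcal/mol; the lower member stays the lower in 207 of 224 pairs that can be ranked; for a single reaction energy the median shift is 3.3 kcal/mol, two times the difference's 0.5 kcal/mol or more; the 0.9 kcal/mol reflects how the differences scatter, not how accurate the continuum model is.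

The rule, applied to this pair, misses by 0.2 kcal/mol, within the 0.9 kcal/mol allowed; in the gas phase as in the conductor-like model of toluene, the lower reaction energy belongs to the acetoxy member.

How often such an estimate holds was counted on some computed cases of the class; for further cases it may hold less often.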